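The forecaster's first thought on seeing the structures would have been plain: the amino group has to move. I start from the same place and read what is drawn.

The reactant is `C[C:9](C)=[N:4][C@@:7](C)(O)[NH2:8]`. C9 carries two methyl groups and is double-bonded to N4. N4 is joined to C7. C7 carries a methyl group, a hydroxyl group and the amino nitrogen N8. The product is `C[C:9](C)(/[N:4]=[C:7](/C)O)[NH2:8]`. Now N8 sits on C9, next to the two methyl groups. C7 keeps its methyl and hydroxyl groups.

I commit to the bond list. C9-N8 forms. C7-N8 breaks. C9-N4 drops to a single bond. C7-N4 rises to a double bond. The reacting atoms are C7, N4, C9 and N8, and they form a ring of four atoms at the transition state.

Now the forecast, before any number. The forecaster reasoned that this tight cyclic arrangement should be the main source of the barrier. It reasoned that positive character would build at C7 as the amino group leaves, and that the hydroxyl oxygen should ease this by donating. It expected the lone pair of N8 to attack C9 while N4 would take up negative character for a time. The forecaster thought the two methyl groups on C9 would make that carbon a poorer target, which should add somewhat to the cost. It concluded that the barrier should lie under that of an unassisted shift in a hydrocarbon. The forecaster judged reactant and product to be of like stability, so it expected a transition state at the midpoint. The forecaster pictured both bonds to N8 as stretched there, and it expected the forming one to be the slightly longer of the two.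

That is the forecast. I turn to the optimised structures, geometry to begin with.

I take the new bond. The saddle point has C9-N8 at 1.84 Å at the transition state. On that distance, the forecast of 2.05 Å for C9-N8 is 0.21 Å longer than the calculated value. For scale, the same pair of atoms ends as C9-N8 at 1.49 Å at the product end of the path.

Next the bond that must go. It starts as C7-N8 at 1.45 Å at the reactant end of the path. In the computed saddle point I find C7-N8 at 1.56 Å at the transition state. The forecast of 1.95 Å for C7-N8 is 0.39 Å longer than the calculated value.

Lengths done. I want bond orders now, and I need the convention: charges are IAO charges and bond orders are Wiberg bond orders in the IAO basis, at B3LYP-D3(BJ)/def2-SVP. The new bond shows a C9-N8 bond order of 0.55 at the transition state, and the old one a C7-N8 bond order of 0.85. How far has each come? C9-N8 has made 57% of its change in bond order. C7-N8 has made 16% of its change in bond order. I also note that along the path C9-N8 changes before C7-N8. And the whole course: the path runs in two stages through a single transition state, with no minimum between them.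

The two bonds to N4 come next. The calculation gives a C9-N4 bond order of 1.24 at the transition state and a C7-N4 bond order of 1.13.

Where does the saddle point lie along the way? I take the average: the two forming and breaking bonds have made 36% of their change in bond order on average. Concerning its position, the blind forecast that the transition state would be central does not hold: this is an early transition state.

Only the energies are left. I state the convention once: unless something else is named, an energy here is an electronic energy at ωB97M-V/def2-TZVP on geometries from B3LYP-D3(BJ)/def2-SVP in the gas phase, and a barrier is counted from the minimum at the reactant end of the path. I look at the two ends and find a reaction energy of -13.6 kcal/mol in electronic energy between the minima at the two ends of the path at ωB97M-V/def2-TZVP//B3LYP-D3(BJ)/def2-SVP in the gas phase. At this level the step runs further downhill than the forecaster's guess of like stability implied. Then the climb itself, which comes out as a barrier in electronic energy above the minimum at the reactant end of the path at ωB97M-V/def2-TZVP//B3LYP-D3(BJ)/def2-SVP in the gas phase that comes to 49.3 kcal/mol. For the height, the blind forecast of 39.0 kcal/mol for the barrier in electronic energy above the minimum at the reactant end of the path at ωB97M-V/def2-TZVP//B3LYP-D3(BJ)/def2-SVP in the gas phase lies 10.3 kcal/mol under the calculated value.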